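Look at the two reactants as drawn before you think of any energy. The methyl member is `C/[CH:4]=[C:2](\O)[C:6](C)(C)[CH:8]=O` and the hydroxy member is `C[C:6](C)([CH:8]=O)/[C:2](O)=[CH:4]/O`. In both, C6 is a quaternary carbon with two methyl groups and the formyl carbon C8. C2 bears a hydroxy group and is double-bonded to C4. What differs? Only the group on C4: a methyl group in one reactant, a hydroxy group in the other.

Where does that group sit relative to the reacting atoms? Directly on one of them. Between reactant and product the bond C8-C4 forms and the bond C6-C8 breaks. C6-C2 rises to a double bond, and C2-C4 drops to a single bond. The reacting atoms form a ring of four atoms at the transition state. For the methyl member the whole step reads `C/[CH:4]=[C:2](\O)[C:6](C)(C)[CH:8]=O>>C[C@@H:4]([CH:8]=O)[C:2](O)=[C:6](C)C`.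

What would you say from the structures alone? A forecaster who saw no number pictured C4 reaching toward the formyl carbon while the old bond to C6 loosens. It reasoned that a methyl group should feed some electron density to C4 and should support the new saturated centre there. The forecaster argued that a hydroxy group would push its lone pair toward the neighbouring carbon and would leave C4 no better at attacking. It thought that the oxygen lone pairs on C4 would repel the carbonyl oxygen of the formyl group in the tight ring. The forecaster concluded that the methyl member should have the lower barrier.

Now we need energies, and here is the convention: energies are given in electronic energy at B3LYP-D3/TZVP in the gas phase, unless something else is named, and a barrier is counted from the reactant as the data set optimised it on its own. The energies are the RGD1 data set's own, at B3LYP-D3/TZVP; the set assigned each saddle point to its reaction with a trained classifier and reports no path followed from any of them at a DFT level; bond orders and charges are ours, at B3LYP-D3(BJ)/def2-SVP on the data set's geometries. On the two barriers: the blind forecast that the methyl member would have the lower barrier does not hold: the barrier in electronic energy at B3LYP-D3/TZVP in the gas phase (above the reactant as the data set optimised it on its own) for the hydroxy member, 49.4 kcal/mol, is lower than that for the methyl member, 51.8 kcal/mol. The calculation gives the difference directly: the barrier in electronic energy at B3LYP-D3/TZVP in the gas phase (above the reactant as the data set optimised it on its own) of the hydroxy member lies 2.4 kcal/mol below that of the methyl member. On the size of the gap: the blind forecast of 4.0 kcal/mol for the gap by which the methyl member would lie below the other, both barriers taken in electronic energy at B3LYP-D3/TZVP in the gas phase (above the reactant as the data set optimised it on its own), came out 6.4 kcal/mol too large.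

Now turn to the two saddle points. A word on the quantities we use: the bond orders are of Wiberg's kind, in the IAO basis and the charges are IAO charges, at B3LYP-D3(BJ)/def2-SVP on the data set's geometries. The changed group stands on C4. What charge sits on that atom? In the calculation, the charge on C4 at the transition state of the methyl member, -0.20 e, is more negative than that at the transition state of the hydroxy member, 0.00 e. The next bond to ask about is C8-C4, beside its partner C6-C8: C8-C4 and C6-C8 are about equally far along at the transition state of the hydroxy member. And where does the saddle point lie between the two sides? The calculation finds that the transition state is central in both members. For the other quantities the finding is that the two members are about the same in the mean share of their change in bond order that the two forming and breaking bonds have made, the charge on C8, the charge on C6 and the synchronicity, all at the transition state. What about the two product sides? There the calculation finds that the reaction energy in electronic energy at B3LYP-D3/TZVP in the gas phase (between the molecules of the two sides, each as the data set optimised it on its own) for the hydroxy member, -6.5 kcal/mol, is lower than that for the methyl member, 0.1 kcal/mol.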